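How high is the barrier for moving a hydrogen from boron to carbon in this adduct, and where along the path does the transition state lie?

Good question, and we can take it slowly, starting from the drawing. Here is the step: `CC(C)C[N+:8]([BH3-:5])=[CH2:1]>>CC(C)C[N:8]([BH2:5])[CH3:1]`. On the left, look at N8. It carries a formal positive charge and has three neighbours: the isobutyl group, the methylene end C1 through a double bond, and B5 through a single bond. B5 carries a formal negative charge and three hydrogens, and one of those hydrogens is named H5. C1 has two hydrogens of its own. The isobutyl group stays as it is on both sides of the drawing.

On the right, C1 holds three hydrogens, B5 holds two, and none of the atoms carries a formal charge. Comparing the two sides, H5-C1 forms and B5-H5 breaks. In the drawing, C1-N8 drops to a single bond, and B5 stays on N8.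

The step drawn here, read from left to right, is a hydride shift from boron to carbon in the Lewis adduct of a borane and an imine. The step starts from the Lewis adduct of the borane and the imine, and the B-N bond stays; the saddle point and the path are computed here for that adduct alone, in the gas phase.

Our job now is to follow H5 between B5 and C1, and two conventions come in here. The setting, unless another is named: electronic energy, B3LYP-D3(BJ)/def2-SVP, the gas phase, with a barrier measured from the minimum at the reactant end of the path. Also, by bond order is meant the Wiberg bond order in the IAO basis. Along the path the bonds change in one stage.

Where does the transition state lie along the path? 12% of the stretch of the path in which the bonds change lies before the transition state. Does that make it early or late? Early or late is judged here by the bond orders: on average the two forming and breaking bonds have come 10% of their way at the transition state (early under 40%, late over 60%), which makes it early; the place on the way, in per cent of the stretch, is a second measure.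

Now take H5-C1 and B5-H5 at that place: 12% of the way along the stretch of the path in which the bonds change, the electronic energy at B3LYP-D3(BJ)/def2-SVP in the gas phase lies 28.9 kcal/mol above the minimum at the reactant end of the path; H5-C1 measures 2.07 Å (bond order 0.06), B5-H5 measures 1.25 Å (0.85).

How high is the barrier, then? The climb comes out as a 28.9 kcal/mol barrier above the minimum at the reactant end of the path, in electronic energy at B3LYP-D3(BJ)/def2-SVP in the gas phase. Right beside it stands a 27.5 kcal/mol barrier above the minimum at the reactant end of the path, in electronic energy at ωB97M-V/def2-TZVP//B3LYP-D3(BJ)/def2-SVP in the gas phase.

Keep your eye on H5 once more. Where does it stand between C1 and B5 near the close of the stretch? 94% of the way along the stretch of the path in which the bonds change, the electronic energy at B3LYP-D3(BJ)/def2-SVP in the gas phase lies 3.3 kcal/mol above the minimum at the reactant end of the path; H5-C1 measures 1.12 Å (bond order 0.88), B5-H5 measures 1.98 Å (0.05).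

At 94% of that stretch the path is not yet at its end: the energy there lies 34.1 kcal/mol above the minimum at the product end of the path. The step as a whole has a reaction energy that comes to -30.8 kcal/mol between the minima at the two ends of the path, in electronic energy at B3LYP-D3(BJ)/def2-SVP in the gas phase.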